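`O=[C:5]([N:8]=[N+:4]=[N-:3])[C:9]1(C2OCCO2)CCC1>>[N:3]#[N:4].O=[C:5]=[N:8][C:9]1(C2OCCO2)CCC1`

`COC(=O)[C:9]1([C:5](=O)[N:8]=[N+:4]=[N-:3])CCC1>>COC(=O)[C:9]1([N:8]=[C:5]=O)CCC1.[N:4]#[N:3]`

The pair shown is made of two reactions of a single class: from left to right as drawn, a Curtius rearrangement each time.

The 1,3-dioxolan-2-yl member and the methoxycarbonyl member share one frame: a four-membered carbon ring with one ring carbon that bears two substituents. On the left-hand side of each reaction stands one molecule, an acyl azide, whose carbonyl carbon C5 is bonded to that ring carbon, C9, and carries the nitrogen chain N8, N4, N3. On the right-hand side of each stand two molecules: an isocyanate, with the chain C9, N8, C5 and the oxygen on C5, and molecular nitrogen, made of N3 and N4. The right-hand side has a bond that the left-hand side lacks, C9-N8, and has lost C9-C5 and N8-N4. C5-N8 is drawn single on the left-hand side and double on the right-hand side; N4-N3 is drawn double on the left-hand side and triple on the right-hand side. The one changed group is the other substituent on C9: in the 1,3-dioxolan-2-yl member the 1,3-dioxolan-2-yl group, joined to C9 through the ring carbon between its two oxygen atoms; in the methoxycarbonyl member the methoxycarbonyl group, joined to C9 through its carbonyl carbon. On each side of each reaction this group stands directly on C9, an atom whose bonds change, next to C5 on the left-hand side and next to N8 on the right-hand side.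

Both reaction energies are defined alike: the difference between the separate, relaxed molecules of the two sides, with the left-hand side subtracted; the same structures, optimised at B3LYP-D3(BJ)/def2-SVP, are used for both kinds of energy, and the harmonic frequencies come from that level; reaction energies are ranked with their signs, the more negative being the lower, and not ranked at 1.0 kcal/mol or less apart; neither the level nor the medium changes: each number is a reaction energy at B3LYP-D3(BJ)/def2-SVP in the gas phase; free energy is meant at 298.15 K, with each molecule as an ideal gas at 1 atm; two product molecules have more free motion than the one reactant had, and only the free energy counts that gain of entropy. In electronic energy the 1,3-dioxolan-2-yl member shows a reaction energy of -48.7 kcal/mol, the methoxycarbonyl member one of -45.0 kcal/mol, so that the 1,3-dioxolan-2-yl member lies 3.7 kcal/mol lower. The 1,3-dioxolan-2-yl member has a reaction energy of -61.1 kcal/mol in free energy, the methoxycarbonyl member one of -57.8 kcal/mol, so that the 1,3-dioxolan-2-yl member lies 3.3 kcal/mol lower. On paper, the methoxycarbonyl member's reaction forwards and the 1,3-dioxolan-2-yl member's backwards add up to an exchange, whose energy is the methoxycarbonyl member's reaction energy less the 1,3-dioxolan-2-yl member's. As the kind of energy changes, the 1,3-dioxolan-2-yl member's reaction energy shifts by -12.4 kcal/mol, the methoxycarbonyl member's by -12.8 kcal/mol; with its sign, the difference is +3.7 kcal/mol before and +3.3 kcal/mol after the change, 0.4 kcal/mol apart. From 203 reactions of this class 297 pairs were formed and counted: 0.4 kcal/mol is the median size of a difference's change, 12.7 kcal/mol that of a reaction energy's shift; in eight pairs out of ten the change is 0.8 kcal/mol or less; 148 pairs can be ranked in electronic energy, and in free energy the ranking is unchanged in 126, reversed in none and lost, as too close, in 22; that count includes this pair. For a pair of the class that was not counted, take the difference as it stands in electronic energy and use that value in free energy: eight pairs out of ten stay within 0.8 kcal/mol; the ranking is kept in 126 of 148 ranked pairs; one reaction energy alone shifts by 12.7 kcal/mol in the median, at least double the 0.4 kcal/mol of a difference; the counts compare one setting with the other and give no verdict on the harmonic treatment. This pair's own difference changes by 0.4 kcal/mol between the two settings, within the rule's 0.8 kcal/mol; the 1,3-dioxolan-2-yl member stays the lower member, in electronic energy and in free energy.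

How often such an estimate holds was counted on some computed cases of the class; for further cases it may hold less often.

On the same geometries the more reliable ωB97M-V/def2-TZVP gives electronic reaction energies of -58.1 kcal/mol for the 1,3-dioxolan-2-yl member and -54.1 kcal/mol for the methoxycarbonyl member.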